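What has to happen at the ring carbon when this molecule reacts, and how high is the climb?

The way to answer that is to start from the structures and walk along the path one point at a time. Take the reactant end, with the molecule as drawn, `CC(C)c1cc[c:8]([N+:7]#[C-:1])cc1`. Read the labels from the left. An isopropyl group stands on a benzene ring, and across the ring from it, at the para position, is the labelled ring carbon C8. C8 is bonded to N7, and N7 is triply bonded to C1. Look at the formal charges as well: N7 carries a plus and C1 a minus. C1 is the terminal atom of this chain, bonded to nothing else.

Now put the two ends side by side: `CC(C)c1cc[c:8]([N+:7]#[C-:1])cc1>>CC(C)c1cc[c:8]([C:1]#[N:7])cc1`. As drawn, from left to right, this step is a rearrangement of an isocyanide to a nitrile.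

On the product side, `CC(C)c1cc[c:8]([C:1]#[N:7])cc1`, the isopropyl group and the ring are drawn unchanged and the formal charges are gone. The ring carbon C8 is bonded to C1, and N7 is the terminal atom. N7 and C1 share a triple bond on both sides of the arrow. Every other connection in the molecule is drawn the same on both sides. One bond forms, C8-C1, and one bond breaks, C8-N7.

That leaves three things open. How high is the barrier between the two ends? Where along the path does the transition state lie? And do C8-C1 and C8-N7 change together, or one after the other? Let us keep all three open and take them in turn.

Two conventions come in here. What follows is electronic energy at B3LYP-D3(BJ)/def2-SVP in the gas phase wherever nothing else is named, with each barrier counted from the minimum at the reactant end of the path. Also, by bond order is meant the Wiberg bond order in the IAO basis.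

Every point of the path is read in the same way: where it lies on the stretch, what its energy is, and then the two distances from C8, to C1 and to N7, each with its bond order. Begin with the two distances around C8 near the start of that stretch. At 3% of the stretch of the path in which the bonds change the electronic energy at B3LYP-D3(BJ)/def2-SVP in the gas phase is 20.3 kcal/mol above the minimum at the reactant end of the path, with C8-C1 at 2.27 Å (bond order 0.05), C8-N7 at 1.43 Å (0.96).

Hold those two distances and two bond orders in mind. The next thing to look at is the pace of each bond across the stretch. Each bond has a midpoint of its own change, and the place of that midpoint can be read as a percentage of the stretch. C8-C1 reaches half of its change at 53% of the stretch of the path in which the bonds change, and C8-N7 reaches half of its change at 57% of that stretch. Along the path the bonds change in one stage.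

Now look for the top of the energy profile. The transition state comes at 64% of the stretch of the path in which the bonds change. Judged by how far the bond changes have come, the transition state is late. How high is that top? The climb comes out as a barrier in electronic energy above the minimum at the reactant end of the path at B3LYP-D3(BJ)/def2-SVP in the gas phase that comes to 42.0 kcal/mol. Beside it stands a barrier in electronic energy above the minimum at the reactant end of the path at ωB97M-V/def2-TZVP//B3LYP-D3(BJ)/def2-SVP in the gas phase that comes to 37.1 kcal/mol.

Now look at the atoms around C8 at the saddle point, with the same two distances and the same two bond orders as at the start of the stretch. At 64% of the stretch of the path in which the bonds change the electronic energy at B3LYP-D3(BJ)/def2-SVP in the gas phase is 42.0 kcal/mol above the minimum at the reactant end of the path, with C8-C1 at 1.63 Å (bond order 0.70), C8-N7 at 1.79 Å (0.44).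

The point at 64% of that stretch is not the path's end: its energy stands 61.5 kcal/mol above the minimum at the product end of the path. The whole step comes out with a -19.5 kcal/mol reaction energy in electronic energy between the minima at the two ends of the path at B3LYP-D3(BJ)/def2-SVP in the gas phase.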